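Exam question: follow the bonds along the path of `C1CC1[C:8](C1CC1)=[O+:2][O-:1].FC(F)C[OH:6]>>FC(F)C[O:6][C:8](C1CC1)(C1CC1)[O:2][OH:1]` and give the height of its barrier.

Start with the groups on the reacting atoms. In the carbonyl oxide `[O-:1][O+:2]=[C:8](C1CC1)C1CC1`, C8 carries two cyclopropyl groups and a double bond to O2. O2 bears a formal positive charge and is joined to the terminal O1, which bears a formal negative charge. In the alcohol `[OH:6]CC(F)F`, O6 carries H6 and a methylene group, and that methylene group is joined to a carbon with two fluorine atoms and one hydrogen atom.

Comparing the two sides of the arrow, C8-O6 forms, O1-H6 forms and O6-H6 breaks, while C8-O2 drops to a single bond. H6 therefore moves from O6 to O1, and the two molecules become one. C8 has three neighbours on the left of the arrow and four on the right: both cyclopropyl groups, O2 and O6. O1 has one neighbour on the left, O2, and two on the right, O2 and the former H6. O6 keeps two neighbours: it gives up H6 and takes C8. Both formal charges are gone on the right, and neither the cyclopropyl groups nor the fluorine atoms take part in a bond that changes as drawn.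

The step drawn here, read from left to right, is an addition of the O-H bond of a single water or alcohol molecule across a carbonyl oxide, computed in the gas phase.

The path runs in one stage. In what comes, energies are given in electronic energy at B3LYP-D3(BJ)/def2-SVP in the gas phase and a barrier is counted from the complex of the two partners, unless something else is named. Also, the charges are IAO charges and the bond orders are of Wiberg's kind, in the IAO basis.

Now take O1-H6, O6-H6 and C8-O6: once 25% of the stretch of the path in which the bonds change lies behind, the electronic energy at B3LYP-D3(BJ)/def2-SVP in the gas phase has come to 11.2 kcal/mol above the complex of the two partners; C8-O6 measures 2.16 Å (bond order 0.23), O1-H6 measures 1.28 Å (0.39), O6-H6 measures 1.16 Å (0.49).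

Where does the transition state lie? The transition state is reached at 26% of the stretch of the path in which the bonds change.

How high is that point? The calculation gives a barrier of 11.3 kcal/mol above the complex of the two partners, in electronic energy at B3LYP-D3(BJ)/def2-SVP in the gas phase. Beside it stands a barrier of 11.8 kcal/mol above the complex of the two partners, in electronic energy at ωB97M-V/def2-TZVP//B3LYP-D3(BJ)/def2-SVP in the gas phase.

How far have the three bonds come there? Early or late is judged here by the bond orders: on average the three forming and breaking bonds have come 35% of their way at the transition state (early under 40%, late over 60%), which makes it early; the place on the way, in per cent of the stretch, is a second measure.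

Do O1-H6 and O6-H6 change together or one after the other? Along the path O1-H6 and O6-H6 change together.

How far along the stretch has each of the three bonds made half of its change? C8-O6 has made half of its change by 43% of the stretch of the path in which the bonds change; O1-H6 has made half of its change by 28% of that stretch; O6-H6 has made half of its change by 29% of that stretch.

Back to C8-O6, O1-H6 and O6-H6 for a second look: once 97% of the stretch of the path in which the bonds change lies behind, the electronic energy at B3LYP-D3(BJ)/def2-SVP in the gas phase has come to 12.0 kcal/mol below the complex of the two partners; C8-O6 measures 1.47 Å (bond order 0.88), O1-H6 measures 0.98 Å (0.81), O6-H6 measures 1.88 Å (0.06).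

From the point at 97% of that stretch the energy has 3.9 kcal/mol yet to fall to the minimum at the product end of the path. The calculation assigns the step a reaction energy of -15.9 kcal/mol between the minima at the two ends of the path, in electronic energy at B3LYP-D3(BJ)/def2-SVP in the gas phase.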